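In the step `Cl/[CH:7]=[CH:3]/[CH:8]=[CH:5]/CCC[CH:2]=[CH2:1]>>Cl[C@H:7]1[CH2:1][C@H:2]2CCC[C@H:5]2[CH:8]=[CH:3]1`, which bonds change, where does the transition state lie and how high is the barrier?

Chlorine sits on C7, which opens a run of alternating double and single bonds through C3 and C8 to C5. C3 and C8 carry hydrogen alone. A chain of three methylene groups links C5 to C2, and C2 is double-bonded to C1, a methylene end. The step drawn here, read from left to right, is an intramolecular Diels-Alder reaction.

Two bonds form: C5-C2 and C7-C1. C8-C3 rises to a double bond. C5-C8, C3-C7 and C2-C1 each drop to a single bond. The drawn product has a five-membered ring fused to a six-membered ring. At the saddle point the ring fusion is cis.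

The forecaster reasoned that the substituents would stabilise no zwitterion or diradical, so the path should run in one stage. It reasoned that the short tether would pull C5 and C2 close, so C5-C2 should form first and C7-C1 should come second. The forecaster judged the diene unit and the alkene unactivated, and it inferred its estimate of the barrier from that. The forecaster concluded that the transition state would be central.

For the numbers that come next, unless something else is named, an energy here is an electronic energy at B3LYP-D3(BJ)/def2-SVP in the gas phase and a barrier is counted from the minimum at the reactant end of the path. Bond orders are Wiberg bond orders in the IAO basis and charges are IAO charges.

Where does the transition state lie? The transition state comes at 44% of the stretch of the path in which the bonds change. The bonds to watch there are C5-C2 and C7-C1, and the point at 44% of the stretch of the path in which the bonds change has an electronic energy at B3LYP-D3(BJ)/def2-SVP in the gas phase of 18.6 kcal/mol above the minimum at the reactant end of the path, with 2.31 Å for C5-C2 (bond order 0.32), 2.17 Å for C7-C1 (0.40). On the position of this saddle point, the blind forecast that the transition state would be central does not hold: early or late is judged here by the bond orders: on average the two forming bonds have come 36% of their way at the transition state (early under 40%, late over 60%), which makes it early; the place on the way, in per cent of the stretch, is a second measure.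

How high is the barrier? The calculation gives a 23.5 kcal/mol barrier at ωB97M-V/def2-TZVP//B3LYP-D3(BJ)/def2-SVP in the gas phase, in electronic energy, above the minimum at the reactant end of the path. The path's own energies give an 18.6 kcal/mol barrier at B3LYP-D3(BJ)/def2-SVP in the gas phase, in electronic energy, above the minimum at the reactant end of the path. The blind forecast of 23.0 kcal/mol for the barrier in electronic energy above the minimum at the reactant end of the path at B3LYP-D3(BJ)/def2-SVP in the gas phase was 4.4 kcal/mol too high.

Concerning the sequence of C5-C2 and C7-C1, the blind forecast that C5-C2 would change before C7-C1 along the path has the numbers leaning against it: they put C7-C1 ahead, though not by enough on every measure for a firm call. As for the form of the path as a whole, the forecast that the path would run in one stage holds: along the path the bonds change in one stage.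

Next, with C5-C2 and C7-C1 again in view, the point at 97% of the stretch of the path in which the bonds change has an electronic energy at B3LYP-D3(BJ)/def2-SVP in the gas phase of 22.6 kcal/mol below the minimum at the reactant end of the path, with 1.74 Å for C5-C2 (bond order 0.90), 1.62 Å for C7-C1 (0.96). The path goes on beyond the point at 97% of that stretch: the energy there is still 15.7 kcal/mol above the minimum at the product end of the path. The step has a reaction energy of -38.3 kcal/mol at B3LYP-D3(BJ)/def2-SVP in the gas phase, in electronic energy, between the minima at the two ends of the path.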